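`O=c1o[cH:9][cH:7][cH:8][c:6]1F.CS[C:2]#[C:4]C`

What are the two molecules of this step, and what happens to them atom by atom?

Start with the groups at the reacting atoms: a fluorine atom on C6, the ring oxygen on C9, a methylthio group on C2 and a methyl group on C4. The step as drawn is `O=c1o[cH:9][cH:7][cH:8][c:6]1F.CS[C:2]#[C:4]C>>CS[C:2]1=[C:4](C)[C@@H:9]2OC(=O)[C@@:6]1(F)[CH:8]=[CH:7]2`. As drawn, from left to right, this step is a Diels-Alder reaction of a 2-pyrone with an alkyne.

The left side holds two separate molecules. One is the pyrone, a ring of six atoms with a carbonyl group beside its ring oxygen. The other is an open chain with its triple bond between C2 and C4. In the pyrone, C6 stands next to the carbonyl carbon, and C9, C7 and C8 each carry one hydrogen.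

The right side is one molecule, `CS[C:2]1=[C:4](C)[C@H:9]2[CH:7]=[CH:8][C@:6]1(F)C(=O)O2`, a bridged bicyclic lactone. Two bonds form, C6-C2 and C9-C4, and no bond breaks. C6 and C9 are the bridgeheads, linked by three bridges: the oxygen and carbonyl carbon, C8 and C7, and C2 and C4. C6-C8 drops to a single bond, as does C7-C9, and C8-C7 rises to a double bond. C2-C4 is a double bond on this side. C6 has four single bonds, to fluorine, the carbonyl carbon, C8 and C2. C9 has four as well, to hydrogen, oxygen, C7 and C4.

A reaction energy is the difference between the separate, relaxed molecules of the two sides; one set of geometries, optimised at B3LYP-D3(BJ)/def2-SVP, serves both levels; all energies are electronic energies in the gas phase. The reaction energy of this step is -34.4 kcal/mol at M06-2X/def2-TZVP, -40.2 kcal/mol at ωB97M-V/def2-TZVP: a shift of -5.8 kcal/mol. In this class, with 389 steps counted, shifts run from -5.9 kcal/mol to -4.3 kcal/mol in eight cases of ten, with a median of -4.9 kcal/mol; this step is among those counted and lies inside that span. With a further step of this class in hand, the estimate of the reaction energy at ωB97M-V/def2-TZVP is the value at M06-2X/def2-TZVP less 4.9 kcal/mol, give or take 1.0 kcal/mol, as far as that span reaches from the median; the margin tells how well the one level can stand in for the other in this class, not how accurate either is. For this step the rule yields -34.4 kcal/mol less 4.9 kcal/mol, that is -39.3 kcal/mol; the calculation at ωB97M-V/def2-TZVP has -40.2 kcal/mol, 0.9 kcal/mol away, inside the margin.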